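Which bonds, named by their atom labels, have to be made and broken in `COC[NH2+:9][BH3-:7].C/[N:5]=[CH:6]/CC(F)(F)F>>COC[NH:9][BH2:7].C[NH:5][CH2:6]CC(F)(F)F`?

As drawn, from left to right, this step is a transfer of two hydrogens from an amine borane to an imine.

Two bonds form, H9-N5 and H7-C6. Two bonds break, H9-N9 and B7-H7. C6-N5 drops to a single bond.

Where do the two hydrogens start? H9 stands on N9, the nitrogen of the amine borane. N9 also carries a second hydrogen and a methoxymethyl group, and it is joined to B7. H7 is one of the three hydrogens on B7. As drawn, N9 bears a formal positive charge and B7 a formal negative charge.

What takes them up? In the imine, N5 is double-bonded to C6. N5 carries a methyl group. C6 carries one hydrogen and a methylene group that ends in a trifluoromethyl group.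

What is new in the products? N5 now bears the former H9, and C6 bears two hydrogens, the former H7 among them. B7 has two hydrogens and N9 has one, and neither atom bears a formal charge.

Both barriers count from the separated molecules, at B3LYP-D3(BJ)/def2-SVP in the gas phase, with geometries and harmonic frequencies of that level; in this class two molecules meet at the saddle point. At absolute zero the vibrations still hold energy, the zero-point energy; its change up to the saddle point corrects the electronic barrier. The electronic barrier of this step, 6.2 kcal/mol, becomes 4.9 kcal/mol with zero-point energy: the correction amounts to -1.3 kcal/mol. Counted over 113 of the class's steps, the correction has a median of -1.4 kcal/mol; the middle four fifths reach from -1.9 kcal/mol to -0.8 kcal/mol; the step told here lies inside that range. A margin of 0.6 kcal/mol around the electronic barrier less 1.4 kcal/mol took in at least four in five of these steps: keep it for a further step. Checked on this step itself: 4.8 kcal/mol from the rule, 4.9 kcal/mol from the calculation, a distance of 0.1 kcal/mol, inside the margin. B3LYP-D3(BJ)/def2-SVP puts this step's electronic barrier too low: on the same geometries ωB97M-V/def2-TZVP gives 14.7 kcal/mol.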